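Hydrogen member: `[BH3-:7][NH3+:8].[CH2:3]=[O:1]>>[BH2:7][NH2:8].[CH3:3][OH:1]`. Cyclopropyl member: `[BH3-:7][NH3+:8].C1CC1[CH:3]=[O:1]>>[BH2:7][NH2:8].C1CC1[CH2:3][OH:1]`. The two reactions shown share their class: either one, taken from left to right as drawn, is a transfer of two hydrogens from an amine borane to a carbonyl group.

Same in both: the amine borane `[BH3-:7][NH3+:8]` stands on the left-hand side and `[BH2:7][NH2:8]` on the right-hand side. Its partner on the left-hand side is the carbonyl compound `[CH2:3]=[O:1]` in the hydrogen member and `[O:1]=[CH:3]C1CC1` in the cyclopropyl member. Opposite them on the right-hand side stand the alcohols `[CH3:3][OH:1]` and `[OH:1][CH2:3]C1CC1`. Bonds, once for both members: H8-O1 and H7-C3 are new on the right-hand side, while H8-N8 and B7-H7 are gone, and C3-O1 drops to a single bond. The formal charges on B7 and N8 on the left-hand side are absent on the right-hand side. The one changed group sits directly on C3, an atom whose bonds change, on each side. The hydrogen member has a hydrogen there, and the cyclopropyl member has a cyclopropyl group in its place. On the left-hand side C3 is the carbonyl carbon; on the right-hand side it is the carbon bearing O1 and H7.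

Neither kind of energy has structures of its own: structures and harmonic frequencies are those of B3LYP-D3(BJ)/def2-SVP; both reaction energies are defined alike: the difference between the separate, relaxed molecules of the two sides, with the left-hand side subtracted; the reaction energies compared come from the single level B3LYP-D3(BJ)/def2-SVP, for the gas phase; two reaction energies within 1.0 kcal/mol of each other are too close to call; otherwise the more negative one is named as the lower; in the zero-point-corrected energy each molecule's electronic energy is raised by the zero-point energy of its harmonic vibrations. In electronic energy the hydrogen member shows a reaction energy of -26.6 kcal/mol, the cyclopropyl member one of -18.6 kcal/mol; the difference comes to 8.0 kcal/mol, and the lower value belongs to the hydrogen member. In the zero-point-corrected energy, -24.7 kcal/mol is computed as the reaction energy of the hydrogen member, -17.1 kcal/mol as that of the cyclopropyl member: the hydrogen member is lower in reaction energy by 7.6 kcal/mol. The cyclopropyl member's reaction energy less the hydrogen member's equals the energy of an exchange on paper, in which the cyclopropyl member's reaction runs forwards and the hydrogen member's backwards. Between electronic energy and the zero-point-corrected energy the shifts in reaction energy are +1.9 kcal/mol for the hydrogen member, +1.5 kcal/mol for the cyclopropyl member; that takes the difference from +8.0 kcal/mol to +7.6 kcal/mol: a change of 0.4 kcal/mol. For 271 pairs from 249 reactions of the class, a pair's difference changes by a median of 0.2 kcal/mol, against 1.5 kcal/mol for a reaction energy alone, both as sizes; in eight pairs out of ten the change is 0.4 kcal/mol or less; 198 pairs can be ranked in electronic energy, and in the zero-point-corrected energy the ranking is unchanged in 186, reversed in none and lost, as too close, in 12; this pair is part of that count. For one more pair from the class, carry the difference in electronic energy over unchanged; eight times out of ten the difference in the zero-point-corrected energy lies within 0.4 kcal/mol of that; of the 198 ranked pairs the ranking survives in 186; for a single reaction energy the median shift is 1.5 kcal/mol, two times the difference's 0.2 kcal/mol or more; the 0.4 kcal/mol reflects how the differences scatter, not how accurate the harmonic treatment is. Carried over unchanged, this pair's difference would be off by 0.4 kcal/mol, within the 0.4 kcal/mol allowed; in electronic energy as in the zero-point-corrected energy, the lower reaction energy belongs to the hydrogen member.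

How often such an estimate holds was counted on some computed cases of the class; for further cases it may hold less often.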